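The ring of the reacting atoms at the transition state of `C1CC1[C:9](C1CC1)=[S+:1][O-:3].C[C:8]#[C:4]Br>>C[C:8]1=[C:4](Br)[C:9](C2CC2)(C2CC2)[S:1][O:3]1` holds five atoms, in the order C9, S1, O3, C8, C4. Three of them come from `[O-:3][S+:1]=[C:9](C1CC1)C1CC1` and two from `C[C:8]#[C:4]Br`. In `[O-:3][S+:1]=[C:9](C1CC1)C1CC1`, C9 carries two cyclopropyl groups and a double bond to S1, and S1 carries O3; as drawn, S1 bears a positive formal charge and O3 a negative one. The chain of C9, S1 and O3 thus offers two ends, C9 and O3, with S1 between them. In `C[C:8]#[C:4]Br`, the triple bond C4-C8 also has two distinct ends: C4 bears the bromine and C8 bears the methyl group. The drawn product `C[C:8]1=[C:4](Br)[C:9](C2CC2)(C2CC2)[S:1][O:3]1` shows which end meets which. C9-C4 forms and O3-C8 forms in the same step, so the carbon with the bromine is joined to C9 and the carbon with the methyl group is joined to O3.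

Counting neighbours makes the changes plain. C9 has three neighbours in the reactant and four in the product. C4 and C8 each have two in the alkyne and three in the product, and O3 has one and then two. S1 has two on both sides, C9 and O3. C9-S1 drops to a single bond, and C4-C8, a triple bond in the alkyne, is drawn as a double bond in the product. Both formal charges are absent from `C[C:8]1=[C:4](Br)[C:9](C2CC2)(C2CC2)[S:1][O:3]1`, where S1 and O3 remain bonded to each other. The two cyclopropyl groups stay on C9, and their own rings carry no changing bond. Every atom of both partners stays in the product.

How high is the saddle point of this ring closure? Energies are electronic, at B3LYP-D3(BJ)/def2-SVP; the barrier is counted from the complex of the two partners; each number in a solvent rests on single points at the gas-phase geometries and is set against the gas phase; 0.5 kcal/mol or less counts as about the same. For this ring closure the calculation finds a barrier of 22.8 kcal/mol in the gas phase. In acetonitrile the conductor-like model raises the barrier by 1.4 kcal/mol and SMD raises it by 1.0 kcal/mol. In toluene the conductor-like model raises the barrier by 0.7 kcal/mol and SMD raises it by 0.5 kcal/mol: the second counts as about the same as in the gas phase. Acetonitrile leaves the barrier 0.7 kcal/mol above where toluene leaves it, both in the conductor-like model. By charge is meant the IAO charge. The labelled atoms are C9, S1 and O3 of `[O-:3][S+:1]=[C:9](C1CC1)C1CC1` and C4 and C8 of `C[C:8]#[C:4]Br`; at these atoms C9-C4 and O3-C8 form, C9-S1 drops to a single bond, and C4-C8 goes from triple to double as drawn. The labelled atoms bear 0.31 e less charge, whatever its sign, at the transition state than at the reactant end of the path. In every 100 steps computed alike whose labelled atoms bear over 0.10 e less charge, signs aside, at the transition state, acetonitrile in the conductor-like model lowers the barrier in 31, raises it in 34 and leaves it about the same in 35: this step belongs to the 34 with the higher barrier; in SMD acetonitrile raises this step's barrier.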